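What actually changes between the two sides of `C1C[C:4](=[O+:3][O-:2])C1.CCC(=O)C[SH:6]>>CCC(=O)C[S:6][C:4]1([O:3][OH:2])CCC1`?

Two bonds have to be made, C4-S6 and O2-H6, and one has to be broken, S6-H6. The step drawn here, read from left to right, is an addition of the S-H bond of a single thiol molecule across a carbonyl oxide, computed in the gas phase.

Take the left side, beginning with the carbonyl oxide. Its carbon framework is a four-membered ring, and the ring atom C4 carries a double bond to O3. O2 is the terminal oxygen of the unit. As drawn, O3 bears a formal plus charge and O2 a formal minus charge, and the molecule as a whole is neutral. Its partner, the thiol, is an open chain built around a ketone group: an ethyl group stands on one side of the carbonyl carbon and a methylene group on the other. That methylene group carries S6, and H6 is the hydrogen on this sulfur.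

The right side is a single molecule. C4 and O2 are the two ends of the carbonyl oxide unit, and S6 and H6 are the two ends of the bond that breaks. The sulfur end bonds to C4 and the hydrogen end bonds to O2. The C4-O3 bond drops to a single bond, and the formal charges on O3 and O2 are gone. C4 is now a ring carbon bearing both S6 and O3. S6 is the sulfur of a sulfide, and O2 with H6 closes a hydroperoxide group.

Both reaction energies are taken between the separate, relaxed molecules of the two sides, the reactant side's energy being taken off the product side's; throughout this class two molecules become one; a single level serves throughout, B3LYP-D3(BJ)/def2-SVP in the gas phase, for geometries and harmonic frequencies too; 298.15 K, every species an ideal gas at 1 atm; the entropy term means minus the temperature times the entropy of the product side less that of the reactant side, so lost entropy shows as a plus. For this step the calculation gives a reaction energy of -52.8 kcal/mol in electronic energy and of -34.6 kcal/mol in free energy: its correction is +18.2 kcal/mol. Two molecules end as one, so free motion has turned into vibration: the entropy term alone comes to +14.3 kcal/mol; what is left of the correction, +3.9 kcal/mol, is zero-point energy and thermal enthalpy. Over all 30,148 computed steps in which two molecules become one, whatever their class, none larger than 28 non-hydrogen atoms, the corrections have +18.1 kcal/mol as their median, and four in five of them lie from +16.0 kcal/mol to +19.8 kcal/mol; so the rule by the count of molecules reads, for a step of no known class: its electronic reaction energy plus 18.1 kcal/mol, with 2.1 kcal/mol as the margin. The margin is too narrow for some kinds of joining, though, whose correction is only about 15 kcal/mol. In this class by itself 92 steps are counted: a median correction of +17.8 kcal/mol, with four in five from +17.0 kcal/mol to +19.1 kcal/mol; this step's own correction lies inside that range. The reaction energy in free energy of a further step of this class is estimated as its electronic reaction energy plus 17.8 kcal/mol, the margin being 1.3 kcal/mol, which is that range's greatest distance from the median and holds at least four in five of the counted corrections; neither margin says how accurate a reaction energy is at this level: each measures the spread of the correction. On this step the rule by the count of molecules gives -34.7 kcal/mol against -34.6 kcal/mol computed: 0.1 kcal/mol apart, inside the count's margin of 2.1 kcal/mol. The class's rule, worked likewise: -52.8 kcal/mol plus 17.8 kcal/mol gives -35.0 kcal/mol, and that lies 0.4 kcal/mol from the computed -34.6 kcal/mol, inside the class's margin of 1.3 kcal/mol; the nearer estimate is the one by the count of molecules.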